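`C[Si:1](C)(C)[N:3]1C[C@H](CC#N)[C:2]1=[O:7]`

On N3 of the left-hand structure sits a trimethylsilyl group, and on C2, the ring neighbour of N3, sits the carbonyl oxygen O7: `C[Si:1](C)(C)[N:3]1C[C@H](CC#N)[C:2]1=[O:7]>>C[Si:1](C)(C)[O:7][C:2]1=[N:3]C[C@@H]1CC#N`. The step drawn here, read from left to right, is a 1,3-shift of a silyl group from nitrogen to oxygen.

What is the reactant? The molecule `C[Si](C)(C)N1C[C@H](CC#N)C1=O` is a four-membered lactam, and its ring holds one nitrogen and three carbons.

What is bonded to each reacting atom? N3 is bonded to three atoms: Si1, the carbonyl carbon C2 and a ring methylene. C2 is also bonded to three atoms: N3, O7 through a double bond, and a ring methine. O7 has C2 as its one neighbour. Si1 carries three methyl groups in addition to N3.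

What does the rest of the molecule carry? The ring methine is the one stereocentre, and it bears a cyanomethyl group, a methylene carrying the cyano group.

How are the reacting atoms linked? Si1, N3, C2 and O7 form a chain of three bonds in that sequence, with Si1 and O7 at its two ends.

Which bonds change? Four bonds change. Si1-N3 breaks. Si1-O7 forms and joins the two ends of the chain. N3-C2 rises to a double bond. C2-O7 drops to a single bond.

Which groups keep their places? The three methyl groups remain on Si1. The ring methylene remains on N3, and the ring methine remains on C2. The cyanomethyl group remains on the methine, and the cyano group is untouched.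

What is new in the product, `C[Si:1](C)(C)[O:7][C:2]1=[N:3]C[C@@H]1CC#N`? O7 now bears the trimethylsilyl group. The four-membered ring remains, with a double bond to nitrogen now inside it.

In this class one molecule passes through the saddle point; level, geometries and harmonic frequencies: B3LYP-D3(BJ)/def2-SVP, gas phase; both barriers count from the reactant at its lowest located minimum.

Zero-point energy is what a molecule's vibrations keep at absolute zero; a barrier takes in its change from starting point to saddle point.

39.8 kcal/mol in electronic energy, 39.3 kcal/mol with zero-point energy: a correction of -0.5 kcal/mol.

Four in five of 104 counted reactions of the class show a correction from -0.8 kcal/mol to -0.3 kcal/mol, median -0.5 kcal/mol.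

Taking 0.5 kcal/mol off the electronic barrier of each of these reactions gave the one with zero-point energy to within 0.3 kcal/mol in at least four cases in five: the margin to keep.

Here: 39.8 kcal/mol less 0.5 kcal/mol leaves 39.3 kcal/mol, against 39.3 kcal/mol computed: 0.0 kcal/mol apart, inside the margin.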